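`CC(=O)O[C:9]([CH:5]=[CH2:8])=[CH2:4].O=C[C:6](Cl)=[CH2:7]`

Two new bonds have to be made here, and none has to be broken outright. C8-C7 forms between a methylene end of the diene and the methylene end of the alkene partner. C4-C6 forms between the other methylene end of the diene and the alkene carbon that carries the chlorine and the aldehyde. The remaining changes shift the double bonds along the same carbons: C9-C4 drops to a single bond, C8-C5 drops to a single bond, C7-C6 drops to a single bond, and C5-C9 rises to a double bond.

The diene is `CC(=O)O[C:9]([CH:5]=[CH2:8])=[CH2:4]`, a butadiene whose four carbons run C4, C9, C5, C8. Its one substituent is an acetate ester, attached through its oxygen to the inner carbon C9, and C9 is bonded directly to the methylene end C4. The other inner carbon, C5, carries a hydrogen and stands between C9 and the methylene end C8.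

The alkene partner is `O=C[C:6](Cl)=[CH2:7]`, an acrolein with a chlorine on the carbon next to the aldehyde. That carbon is C6, which carries both the chlorine and the aldehyde group, while C7 is a plain methylene end.

At the transition state the reacting atoms form a ring of six atoms, with the endo arrangement and the diene s-cis.

The product is `CC(=O)O[C:9]1=[CH:5][CH2:8][CH2:7][C@@:6](Cl)(C=O)[CH2:4]1`, a cyclohexene whose ring runs C9, C5, C8, C7, C6, C4 and back to C9. The acetate stays on C9, which makes the product an enol ester, and C5 is the ring's one alkene carbon with a hydrogen. C6 is now a quaternary ring carbon, drawn with a defined configuration, and it keeps the chlorine and the aldehyde. C8, C7 and C4 are ring methylenes, and C4 is the one ring carbon between the acetate-bearing C9 and the chlorine-bearing C6.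

As drawn, this reaction is a Diels-Alder reaction; a card of that class is counted over 43 such reactions that we have computed ourselves, each with a path that joins its two ends; all of them are computed here along the path that puts the dienophile's carbonyl, cyano or nitro group endo (under the diene, towards its two inner carbons) and places the carbon that bears it 1,3 to the diene's substituted carbon on the new ring, and pair a 2-substituted open-chain diene with a 1,1-disubstituted alkene. A barrier counts from the separated molecules; all energies are electronic, at ωB97M-V/def2-TZVP//B3LYP-D3(BJ)/def2-SVP in the gas phase. The card's median barrier is 16.9 kcal/mol, and eight of ten of its barriers lie between 14.4 kcal/mol and 19.2 kcal/mol. As an estimate for a member left out, the median of the others has a mean absolute error of 1.6 kcal/mol; for 63% of the members it lies within two kcal/mol. This reaction's own estimate, made without it, is 17.0 kcal/mol. Its calculated barrier is 14.3 kcal/mol. Against the card's middle eight tenths this barrier lies at the span's lower edge. At 2.7 kcal/mol too high, the estimate's miss is larger than the card's mean error of 1.6 kcal/mol. At the saddle point, C8-C7 measures 1.98 Å to 2.11 Å in eight of ten of the card's reactions, 2.04 Å by the card's estimate and 1.98 Å in the calculation; C4-C6 measures 2.44 Å to 2.68 Å in eight of ten of the card's reactions, 2.54 Å by the card's estimate and 2.68 Å in the calculation. Judged by how far the bond changes have come, the transition state is early.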